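`[Pd+:5](<-[OH:6][B-:2]([c:4]1cccs1)(O)O)(<-[P:1](C(C)(C)C)(C(C)(C)C)C(C)(C)C)[c:3]1cccc2nc(COc3ccc(c(C(N)=O)c3F)F)sc12`

Same on both sides of the arrow: the benzothiazole ring sits on Pd5 through C3, and the ether arm out to the fluorinated benzamide ring stays untouched. The step: `[Pd+:5](<-[OH:6][B-:2]([c:4]1cccs1)(O)O)(<-[P:1](C(C)(C)C)(C(C)(C)C)C(C)(C)C)[c:3]1cccc2nc(COc3ccc(c(C(N)=O)c3F)F)sc12>>[Pd:5]([c:4]1sccc1)([c:3]1c2sc(nc2ccc1)COc1ccc(F)c(c1F)C(=O)N)(<-[P:1](C(C)(C)C)(C(C)(C)C)C(C)(C)C)<-[OH:6][B:2](O)O`. What happens here is the transmetalation of an aryl boronate to palladium. Pd5 carries tri-tert-butylphosphine through P1, and C3 and the hydroxyl oxygen O6 fill out the other sites on the metal. Both geometries and energies were taken from a neural network potential named OrbMol v2. At the start B2 is a negatively charged boronate holding C4 of the thienyl ring, O6 and its other hydroxyl oxygens, and O6 links it to Pd5. Only this step of the coupling was computed, starting from the bound boronate. C4 already touches Pd5 at the start, though the drawing shows no bond between the two. Pd5-C4 forms and C4-B2 breaks.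

The forecaster, with only the drawing to go on, saw a cationic palladium and a boron already charged and ready to release an electron-rich thienyl carbon. The contact of C4 with Pd5, opposite P1, looked like a pre-formed bridged ring through O6 and B2, and little reorganisation seemed necessary. That contact suggested a modest barrier, paid mainly for stretching the bond from C4 to B2 before the new metal bond was fully rewarded. The saddle point was placed early to central, with C4 already near bonding distance to Pd5 but still short of its final position, and with the thienyl ring standing roughly perpendicular to the coordination plane to avoid the tert-butyl groups. The forecaster judged the step clearly downhill, as charge separation vanished in the gas phase and a strong bond from metal to carbon formed. Against that gain stood O6, a weaker donor placed opposite the strongly donating C3, and the crowding of the aryl groups.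

Now the calculation. The potential mimics ωB97M-V with def2-TZVPD. The energies come first, the geometry after. Values are gas-phase electronic energy, counted from the starting minimum. The step has a barrier of 5.1 kcal/mol. The barrier belongs to a single starting conformer. The guess for the barrier, 9.0 kcal/mol, turned out 3.9 kcal/mol too high. The step ends 6.3 kcal/mol below its start, which leaves a barrier of 11.4 kcal/mol for the way back. The guess for the end minus the start, -19.0 kcal/mol, ended up 12.7 kcal/mol too low.

On to the geometry. Around Pd5, C4 faces P1 and O6 faces C3 in the transition structure. In the form it leaves Pd5-C4 is 2.31 Å, at the saddle point 2.12 Å, in the form it reaches 2.02 Å. The guess for the forming bond at the saddle point, 2.20 Å, ended up 0.08 Å too long. In the form it leaves C4-B2 is 1.67 Å, at the saddle point 1.97 Å. On the breaking bond at the transition state the forecaster said 1.92 Å, which is 0.05 Å too short. In the form it leaves Pd5-O6 is 2.17 Å, at the saddle point 2.22 Å. The total of the angles between the oxygens at B2 is 331° in the form it leaves, 343° in the transition structure and 360° in the form it reaches. Pd5-C3 stays at 1.97 Å throughout. In the form it leaves the angle C3-Pd5-O6 is 165°, at the saddle point 162°, in the form it reaches 162°.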